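Start with what is drawn around the reacting atoms: `CC(=O)C[CH2:3][N+:2]#[C-:7]>>CC(=O)C[CH2:3][C:7]#[N:2]`. As drawn, from left to right, this step is a rearrangement of an isocyanide to a nitrile. C3 is a methylene carbon: it bears two hydrogens, a neighbouring methylene group and N2. N2 carries the formal positive charge and is joined to C3 by a single bond and to C7 by a triple bond. C7 is the end atom of the chain, carries the formal negative charge and bears nothing beyond N2. One methylene group separates C3 from the ketone carbonyl, and a methyl group stands on the other side of that carbonyl. The atoms of the ketone carry no labels, and neither its carbon-oxygen double bond nor the methyl group is among the bonds that change.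

Two bonds change in this step: C3-N2 breaks and C3-C7 forms. The two hydrogens on C3 stay on that carbon, and no hydrogen changes its partner. The link between N2 and C7 is drawn as a triple bond on both sides of the arrow, so it counts as neither a bond formed nor a bond broken. Nothing enters or leaves the molecule. What is new in the product is the bond from C3 to C7: C3 now bears C7 in the place of N2, C7 is the carbon of a cyano group, N2 is the end atom, and neither of these two carries a formal charge. The carbon chain now runs unbroken from the methyl group to C7, whereas N2 stood between C3 and C7 in the reactant.

Electronic energies in the gas phase, barriers from the reactant at its lowest located minimum; both levels on geometries from B3LYP-D3(BJ)/def2-SVP. The barrier of this step: 43.7 kcal/mol at B3LYP-D3(BJ)/def2-SVP; 40.3 kcal/mol at B3LYP-D3(BJ)/def2-TZVP; the move, -3.4 kcal/mol. Over 192 steps of the class, computed alike, that change has a median of -2.8 kcal/mol; its middle eight tenths run from -3.4 kcal/mol to -2.5 kcal/mol: this step lies at the lower edge of that span. A next step of this class computed alike: its barrier at B3LYP-D3(BJ)/def2-SVP plus the class's median, give or take 0.6 kcal/mol, is what to expect at B3LYP-D3(BJ)/def2-TZVP: it held in eight of ten or more of these steps. On this step itself 43.7 kcal/mol with the median added gives 40.9 kcal/mol, 0.6 kcal/mol from the 40.3 kcal/mol at B3LYP-D3(BJ)/def2-TZVP: within that allowance.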